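`CC(C)/[CH:8]=[S+:9]/[O-:3].COC[C:6](C)=[CH2:1]>>COC[C@:6]1(C)[C@@H:8](C(C)C)[S:9][O:3][CH2:1]1`

`CC(C)/[CH:8]=[S+:9]/[O-:3].CC[C:6](C)=[CH2:1]>>CC[C@@:6]1(C)[C@H:8](C(C)C)[S:9][O:3][CH2:1]1`

Each of the two reactions drawn here, read from left to right, is a 1,3-dipolar cycloaddition of a sulfine (a thiocarbonyl oxide) to an alkene.

The single change between the two structures is the group on C6: the methoxymethyl member carries a methoxymethyl group there, and the ethyl member carries an ethyl group. The sulfine is the same molecule in both reactions: C8 bears an isopropyl group and a hydrogen and is double-bonded to S9, and S9 carries O3, with a positive charge drawn on sulfur and a negative charge on oxygen. The alkene in each member has a methylene end, C1, double-bonded to C6, and C6 also bears a methyl group. Two bonds form in each reaction: C8-C6 joins the sulfine carbon to the substituted alkene carbon, and O3-C1 joins the sulfine oxygen to the methylene end. No bond breaks outright in the drawing. C8-S9 drops to a single bond, and C6-C1 drops to a single bond. The changed group sits directly on C6, an atom that gains a bond. Each product is a neutral five-membered ring running C1, O3, S9, C8, C6, with sulfur and oxygen bonded to each other. In it, C8 bears the isopropyl group, and C6 bears the methyl group and the methoxymethyl or ethyl group.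

At 1.0 kcal/mol or less a gap counts as too close to call; electronic energy and the gas phase apply to every barrier here; the two barriers have the same kind of zero: the separated molecules; both levels use one set of geometries, optimised at B3LYP-D3(BJ)/def2-SVP.

The barriers at M06-2X/def2-TZVP are 22.0 kcal/mol for the methoxymethyl member and 23.7 kcal/mol for the ethyl member, a gap of 1.7 kcal/mol with the methoxymethyl member as the lower.

At ωB97M-V/def2-TZVP one finds a barrier of 22.2 kcal/mol for the methoxymethyl member and of 24.0 kcal/mol for the ethyl member: the methoxymethyl member has the lower barrier, by 1.8 kcal/mol.

With the change of level the methoxymethyl member's barrier moves by +0.2 kcal/mol and the ethyl member's by +0.3 kcal/mol: the gap (the ethyl member's barrier less the methoxymethyl member's) goes from +1.7 kcal/mol to +1.8 kcal/mol and so moves by 0.1 kcal/mol.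

Across 481 counted pairs of 378 reactions in this class, a barrier's move has a median size of 0.3 kcal/mol, a gap's move one of 0.2 kcal/mol, and eight of ten gaps move by no more than 0.4 kcal/mol; of the 337 pairs whose gap is called at M06-2X/def2-TZVP, the order at ωB97M-V/def2-TZVP is the same in 320, the reverse in none and too close to call in 17; the count takes in this pair too.

With a further pair of the class in view, the gap at ωB97M-V/def2-TZVP is estimated as the gap at M06-2X/def2-TZVP, plus or minus 0.4 kcal/mol in eight cases of ten; a barrier by itself moves by 0.3 kcal/mol in the median, more than a gap (0.2 kcal/mol) but less than twice as far; how true either level is lies outside these numbers.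

For this pair the gap's move is 0.1 kcal/mol: within the 0.4 kcal/mol that covers eight cases of ten; and the order stands: the lower barrier is the methoxymethyl member's at M06-2X/def2-TZVP and at ωB97M-V/def2-TZVP.

How often such an estimate holds was counted on some computed cases of the class; for further cases it may hold less often.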